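Which bonds have to be made and broken, named by their atom labels, in the step `[CH2:3]=[CH:1][CH:4]=[CH2:6].COC(=O)[C:5]#[C:2]c1ccccc1>>COC(=O)[C:5]1=[C:2](c2ccccc2)[CH2:6][CH:4]=[CH:1][CH2:3]1`?

The step drawn here, read from left to right, is a Diels-Alder reaction with an alkyne as the dienophile. Turning an acyl group about its bond to the alkyne carbon can give more than one saddle point, and only one of them is given here, so its barrier is not shown to be the lowest; in a check of twelve reactions of ester and ketone alkynes (b3lyp-d3bj with def2-svp, three starts each, one group turned) two or three were found, the next about as high as the lowest on ten.

Two bonds have to be made: C3-C5 and C6-C2. Neither has a counterpart on the left side, where C3 and C6 are the two ends of one molecule and C5 and C2 belong to the other. No atom leaves either partner, and the drawing has no bond that breaks outright. The molecule `[CH2:3]=[CH:1][CH:4]=[CH2:6]` is butadiene, a chain of four carbons with the double bonds C3-C1 and C4-C6 joined through the single bond C1-C4. Its end carbons C3 and C6 each carry two hydrogens, and its inner carbons C1 and C4 each carry one. The other reactant, `COC(=O)[C:5]#[C:2]c1ccccc1`, is an alkyne with the triple bond C5-C2 and no hydrogen on either alkyne carbon: C5 carries a methyl ester group through the carbonyl carbon, and C2 carries a phenyl ring. On the right stands one molecule, `COC(=O)[C:5]1=[C:2](c2ccccc2)[CH2:6][CH:4]=[CH:1][CH2:3]1`, whose six-membered ring runs C5, C2, C6, C4, C1, C3. Gone on this side are the double bonds C3-C1 and C4-C6, each of which drops to a single bond, and the triple bond C5-C2, which drops to a double bond; C1-C4 rises to a double bond. The ester group and the phenyl ring stand on adjacent ring atoms, C3 and C6 are the methylene carbons flanking that pair, and C1 and C4 form the opposite side of the ring.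

The energies are electronic, in the gas phase; the two levels differ in how the energy is computed, not in the structures: the geometries are those of B3LYP-D3(BJ)/def2-SVP; each reaction energy is taken between the separate, relaxed molecules of the two sides. The reaction energy of this step is -52.5 kcal/mol at B3LYP/def2-SVP, -63.8 kcal/mol at B3LYP-D3(BJ)/def2-SVP; that is a shift of -11.3 kcal/mol. Among the 393 steps counted for this class, the shift has its median at -9.3 kcal/mol; -11.8 kcal/mol to -7.0 kcal/mol holds eight of ten; this step is among those counted and lies inside that span. For a further step of this class, the estimate of the reaction energy at B3LYP-D3(BJ)/def2-SVP is the value at B3LYP/def2-SVP less 9.3 kcal/mol, usually to within 2.5 kcal/mol, as far as that span reaches from the median; what the margin covers is the shift's spread among the counted steps, not the error of either level. On this step: -52.5 kcal/mol less 9.3 kcal/mol gives -61.8 kcal/mol, against -63.8 kcal/mol at B3LYP-D3(BJ)/def2-SVP; the difference, 2.0 kcal/mol, is inside the margin; taken over unchanged, the value at B3LYP/def2-SVP would lie 11.3 kcal/mol from the one at B3LYP-D3(BJ)/def2-SVP.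

How often such an estimate holds was counted on some computed cases of the class; for further cases it may hold less often.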